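Question: for the two computed reactions drawn below, which bonds form and which break in each, where are the two alike and where do they part, and what does the calculation find for each of them?

Answer: `[H]/[C-:1]=[O+:4]\[CH:5](N)[CH:2](N)O>>N[CH:2](O)[CH:1]1[O:4][CH:5]1N` is the first reaction, and `C=C(C)/[C:8](N)=[CH:3]/[NH2:6]>>C=C(C)[CH:8](N)[C-:3]=[NH2+:6]` is the second reaction.

Start with what goes into the first reaction, `[H]/[C-:1]=[O+:4]\[CH:5](N)[CH:2](N)O`. It is an open chain, neutral as a whole. At one end stands C1, a carbon that carries one hydrogen and a formal negative charge. C1 is drawn with a double bond to O4, and O4 carries the formal positive charge. On its other side O4 is bonded to C5, a carbon with one hydrogen and an amino group. C5 is bonded to C2, the other end of the chain, and C2 bears one hydrogen, an amino group and a hydroxyl group. Counted off the drawing, there is one bond to hydrogen on each of C1, C5 and C2, two in each amino group and one in the hydroxyl group, eight bonds to hydrogen. Two bonds form and one breaks. C1-C5 forms, C1-C2 forms, and C5-C2 breaks. C2, with its hydrogen, its amino group and its hydroxyl group, leaves C5 and ends on C1. C1-O4 drops to a single bond, and both formal charges are gone in the product, `N[CH:2](O)[CH:1]1[O:4][CH:5]1N`. The product holds what the reactant lacked, a ring of three atoms, two carbons and one oxygen. Its members are C1, O4 and C5; C5 keeps its amino group, and C1 carries C2 as a side chain. Every hydrogen stays on the atom on which it started.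

Each barrier is counted from the minimum at the reactant end of the path; all stand at ωB97M-V/def2-TZVP on geometries from B3LYP-D3(BJ)/def2-SVP in the gas phase. Temperature 298.15 K; zero-point and thermal terms from a frequency calculation at B3LYP-D3(BJ)/def2-SVP. The first reaction's barrier in kcal/mol: electronic energy 54.5; with zero-point energy 54.5; enthalpy 53.6; free energy (harmonic, 1 atm) 56.0; free energy (low modes after Grimme, 1 M) 55.6.

The second reaction starts from `C=C(C)/[C:8](N)=[CH:3]/[NH2:6]`. It is a chain with two carbon-carbon double bonds joined by one single bond, and it has no formal charge. One double bond runs from a methylene end to a carbon that also bears a methyl group; none of these atoms is labelled. That carbon is bonded to C8. C8 bears an amino group and is drawn with a double bond to C3. C3 bears the hydrogen H3 and the amino group whose nitrogen is N6. Counted off the drawing, there are two bonds to hydrogen at the methylene end, three in the methyl group, two in each amino group and one on C3, ten bonds to hydrogen. One bond forms and one breaks. C8-H3 forms and C3-H3 breaks: the hydrogen passes from one carbon to its neighbour. C8-C3 drops to a single bond, and N6-C3 rises to a double bond. In the product, `C=C(C)[CH:8](N)[C-:3]=[NH2+:6]`, C8 has four single bonds, to the former H3, to its amino group, to the unlabelled carbon and to C3. C3 is left with a formal negative charge and with no hydrogen, and N6, still with its two hydrogens, has the formal positive charge. New at the end are the pair of formal charges and the carbon-nitrogen double bond; the methylene end and the methyl group stand unchanged.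

For the second reaction, in kcal/mol: 57.5 in electronic energy, 54.2 with zero-point energy, 54.1 as an enthalpy, 54.4 as a free energy (harmonic, 1 atm), 54.4 as a free energy (low modes after Grimme, 1 M). From 1 atm to 1 M neither free-energy barrier moves: in each reaction one species becomes one saddle point. Apart from the standard state, the last step moves the first reaction's barrier by -0.4 and the second's by 0.0 kcal/mol: the low modes' treatment after Grimme.

Read off the two drawings, in the second reaction a hydrogen is among the atoms whose bonds form or break, in the first reaction none is; both start from one molecule and end as one. The drawings show other likenesses and other differences. Both molecules carry two amino groups, and both keep all their atoms from start to end. The first reaction begins with a pair of formal charges and ends with none; the second reaction begins with none and ends with a pair. In the first reaction the charged atoms are a carbon and an oxygen, in the second reaction a carbon and a nitrogen. The first reaction closes a ring; the second reaction closes none. In the first reaction the atom that changes its neighbour is C2, which goes from C5 to C1 and takes its groups along. In the second reaction it is H3, which goes from C3 to C8. The first molecule holds oxygen, in the chain and in the hydroxyl group; the second molecule holds none.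

For the hydrogen shift and for the ring closure in turn, adding zero-point energy moves the second reaction's barrier by -3.3 and the first reaction's by 0.0 kcal/mol: the second reaction's step is the lower by 3.3 kcal/mol. Recall the bonds to hydrogen counted off each drawing: above 2,500 cm-1 the first reaction has eight modes in the reactant and eight at the saddle point, the second ten and nine; in both the first count equals the number of bonds to hydrogen atoms. C3-H3 breaks and C8-H3 forms in the second reaction, and the modes above 2,500 cm-1 move the first reaction's barrier by -0.1 and the second's by -4.5 kcal/mol: the second reaction's part is the lower by 4.4 kcal/mol; all other modes together move the first's by +0.1 and the second's by +1.2 kcal/mol. Among pairs in which a hydrogen moves in one member alone, the zero-point step is the lower where a hydrogen is among the atoms whose bonds form or break, as in 79 of 100 pairs of this kind. The modes above 2,500 cm-1 are the stretches of the bonds to hydrogen; in the second reaction the hydrogen whose bond breaks has no such stretch at the saddle point, and that stretch's zero-point energy comes off the barrier. Beside other rearrangements of one molecule in which every hydrogen keeps its neighbour, 0.0 kcal/mol is the first reaction's zero-point step; the 665 reactions from one molecule with no hydrogen among the atoms whose bonds form or break, whose changing bonds close a ring of three, have a median of -1.8, with the first tenth at -2.6 and the last at -1.0 kcal/mol: it lies above the last. H3 travels from one carbon, C3, to another, C8: among the 830 reactions from one molecule, where a hydrogen goes from carbon to carbon, the zero-point step has a median of -3.7 and its first and last tenth at -5.2 and -2.7 kcal/mol: the second reaction's, -3.3 kcal/mol, lies between these two tenths. For the ring closure placed beside the hydrogen shift, the second reaction's barrier is the higher by 3.0 kcal/mol in electronic energy and the lower by 1.2 kcal/mol in free energy (low modes after Grimme, 1 M): the two have changed places.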